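Both reactants are guanidine-type molecules, and the reacting atoms are labelled alike in the two. In the methyl member, `C[N:1](C)/[C:5](N)=[N:4]\[CH2:6]C`, N1 carries two methyl groups and is bonded to C5; C5 also bears an unsubstituted amino group and is doubly bonded to N4, which in turn holds the methylene carbon C6 of an ethyl group. In the hydroxy member, `C[N:1](O)/[C:5](N)=[N:4]\[CH2:6]C`, one of the methyl groups on N1 is replaced by a hydroxy group, and nothing else differs. The varied group therefore sits directly on a reacting atom: N1 is the atom to which the new bond C6-N1 forms and from which N1-C5 breaks. C6-N4 breaks as well, and the four reacting atoms make up a ring of four atoms at the transition state. The products are cyanamide, `N#CN`, and either `CCN(C)C` or `CCN(C)O`.

From the structures alone, the forecaster reasoned that an oxygen next to the attacking nitrogen would sharpen its attack on a saturated carbon through the adjacent lone pair. It also thought that the oxygen would reduce the donation of the nitrogen lone pair into the amidine unit, so that the bond to the central carbon should be weaker in the reactant. The forecaster pictured the hydroxy hydrogen turned toward the departing nitrogen, where it would stabilise the negative charge expected to gather there. The forecaster judged that the reduced basicity of a hydroxylamine nitrogen would be outweighed by these effects. It expected the hydroxy member to have the lower barrier, by a moderate margin.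

For the energies, barriers are counted from the reactant as the data set optimised it on its own; unless something else is named they are given in electronic energy, in the gas phase, at B3LYP-D3/TZVP. The energies are the RGD1 data set's own, at B3LYP-D3/TZVP; the set assigned each saddle point to its reaction with a trained classifier and reports no path followed from any of them at a DFT level; bond orders and charges are ours, at B3LYP-D3(BJ)/def2-SVP on the data set's geometries. On which of the two barriers stands below the other: the blind forecast that the hydroxy member would have the lower barrier holds: the barrier in electronic energy at B3LYP-D3/TZVP in the gas phase (above the reactant as the data set optimised it on its own) for the hydroxy member, 79.3 kcal/mol, is lower than that for the methyl member, 83.1 kcal/mol. As to the size of the gap, the blind forecast of 3.0 kcal/mol for the gap by which the hydroxy member would lie below the other, both barriers taken in electronic energy at B3LYP-D3/TZVP in the gas phase (above the reactant as the data set optimised it on its own), came out 0.8 kcal/mol too small, which counts as a hit. Stated from one member to the other, the barrier in electronic energy at B3LYP-D3/TZVP in the gas phase (above the reactant as the data set optimised it on its own) of the hydroxy member lies 3.8 kcal/mol below that of the methyl member.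

The two transition states can now be set side by side, with the note that the bond orders are of Wiberg's kind, in the IAO basis, at B3LYP-D3(BJ)/def2-SVP on the data set's geometries. The varied group stands on N1. The bond to ask about next is N1-C5, and here the share of its change in bond order that N1-C5 has made at the transition state of the hydroxy member, 24%, is larger than that at the transition state of the methyl member, 17%. For the remaining measures of bond change, the two members are about the same in the mean share of their change in bond order that the three forming and breaking bonds have made, the share of its change in bond order that C6-N1 has made and the share of its change in bond order that C6-N4 has made, all at the transition state. Within the methyl member, C6-N4 is further along than N1-C5 at the transition state of the methyl member, and at the transition state of the methyl member, C6-N1 is less advanced than C6-N4. Within the hydroxy member, at the transition state of the hydroxy member, C6-N4 is further along than N1-C5, and at the transition state of the hydroxy member, C6-N1 is less advanced than C6-N4. How evenly the bonds change is expressed by a synchronicity of 0.71 at the transition state of the methyl member and by a synchronicity of 0.76 at the transition state of the hydroxy member. In position, the transition state is central in both members. For the product side, the reaction energy in electronic energy at B3LYP-D3/TZVP in the gas phase (between the molecules of the two sides, each as the data set optimised it on its own) for the methyl member, 15.5 kcal/mol, is higher than that for the hydroxy member, 12.8 kcal/mol.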